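Two bonds have to be made in `CC(=O)[N-:4][N+:9](C)=[CH2:5].CO[CH:7]=[CH2:6]>>CO[C@@H:7]1[N:4](C(C)=O)[N:9](C)[CH2:5][CH2:6]1`: C5-C6 and N4-C7. Nothing has to be broken outright. C5-N9, a double bond as drawn on the left, drops to a single bond, and C6-C7, also a double bond as drawn on the left, drops to a single bond in the same step. The left-hand nitrogen compound contributes a chain of three reacting atoms, C5, N9 and N4. C5 is a methylene end doubly bonded to N9. N9 carries a methyl group and a formal positive charge. N4 is joined to N9, carries an acetyl group and bears a formal negative charge. The other molecule contributes two reacting atoms, the carbons of its double bond: C6 is the methylene end, and C7 carries a methoxy group and one hydrogen. Each new bond links one atom of the chain to one atom of the double bond, C5 to C6 and N4 to C7. The methoxy-bearing carbon therefore ends up bonded to the acetylated nitrogen, and the two methylene carbons end up bonded to each other. Counting round the product, N4, N9, C5, C6 and C7 make a saturated ring of five atoms with its two nitrogens adjacent. N4 keeps the acetyl group, N9 keeps the methyl group, and C7 keeps the methoxy group and becomes a stereocentre, drawn as one configuration. Both formal charges of the nitrogen compound are gone in the product, which is neutral as drawn. The scheme treats all four bond changes as one step, with one saddle point between the complex of the two molecules and the product. How high is the barrier to this step? No structure was relaxed in a solvent: each number there rests on single points at the gas-phase geometries and is set against the gas phase; energies are electronic, at B3LYP-D3(BJ)/def2-SVP, the barrier counted from the complex of the two partners; 0.5 kcal/mol or less counts as about the same. The calculation finds a barrier of 9.0 kcal/mol in the gas phase for the exo transition state. With the conductor-like model, acetonitrile lowers the barrier by 0.2 kcal/mol; toluene leaves it unchanged to the tenth of a kcal/mol: both count as about the same as in the gas phase. With SMD, acetonitrile lowers the barrier by 0.1 kcal/mol; toluene lowers it by 0.1 kcal/mol: both count as about the same as in the gas phase. For each solvent the two continuum models, the conductor-like one and SMD, give barriers within 0.5 kcal/mol of each other. By charge is meant the IAO charge. The labelled atoms as drawn are N4, N9, C5, C6 and C7: C5-C6 and N4-C7 form between them, while C5-N9 and C6-C7 each drops to a single bond. The labelled atoms bear 0.18 e less charge, whatever its sign, at the transition state than at the reactant end of the path. Take 100 steps computed alike whose labelled atoms bear over 0.10 e less charge, signs aside, at the transition state: acetonitrile in the conductor-like model lowers the barrier in 31 of them, leaves it about the same in 36 and raises it in 33; this step is among the 36 with about the same barrier; in SMD acetonitrile leaves this step's barrier about the same.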